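`CCC[C@H:6](C(C)C)[C:5](=O)[CH:9]=[N+:3]=[N-:1]`

The bonds to be made and broken lie around C6, C9 and N3 in this reaction: `CCC[C@H:6](C(C)C)[C:5](=O)[CH:9]=[N+:3]=[N-:1]>>CCC[C@H:6](C(C)C)[CH:9]=[C:5]=O.[N:3]#[N:1]`. The starting molecule is an open-chain ketone with a diazo group on one side of its carbonyl. The carbonyl carbon C5 carries its oxygen and has two carbon neighbours, C6 and C9. C6 is a saturated carbon with one hydrogen, a propyl chain and an isopropyl group, and it is a stereocentre as drawn. C9 carries one hydrogen and N3, and N3 is joined in turn to the end nitrogen N1; the drawing puts a formal positive charge on N3 and a formal negative charge on N1. In the reaction C6 moves across from C5 to C9: the C6-C5 bond breaks, the C6-C9 bond forms and the C9-N3 bond breaks, in the same step. N3 and N1 leave as a nitrogen molecule, with a triple bond between them. The other product is a ketene, in which the C5-C9 bond rises to a double bond, C5 now bears only C9 and its oxygen, and C9 bears C6 and its hydrogen. Of this reaction's class 47 reactions are computed by us and summarised on a card (the numbers of one class's reactions, counted together); each is, as drawn, a Wolff rearrangement; they all start from a diazoketone whose carbonyl carbon is bound to a CH2 group or a saturated CH group. Measured from the minimum at the reactant end of the path, every barrier here is an electronic energy at ωB97M-V/def2-TZVP//B3LYP-D3(BJ)/def2-SVP in the gas phase. On the card the middle eight tenths of the barriers run from 32.7 kcal/mol to 37.0 kcal/mol, around a median of 33.9 kcal/mol. Estimating each member by the median of all the others gives a mean absolute error of 1.4 kcal/mol, and 81% of the members come out within two kcal/mol. The card's estimate for this reaction, made without it, comes to 33.9 kcal/mol. This reaction's barrier from the calculation itself is 33.5 kcal/mol. Against the card's middle eight tenths this barrier lies inside the span. The estimate is 0.4 kcal/mol too high; this miss is smaller than the card's mean error, 1.4 kcal/mol. At the saddle point, C6-C9: between 2.21 Å and 2.28 Å in eight of ten of the card's reactions, 2.24 Å by the card's estimate, 2.24 Å in the calculation; C6-C5: between 1.59 Å and 1.66 Å in eight of ten of the card's reactions, 1.61 Å by the card's estimate, 1.61 Å in the calculation; C9-N3: between 2.09 Å and 2.22 Å in eight of ten of the card's reactions, 2.16 Å by the card's estimate, 2.09 Å in the calculation.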